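Let's begin with what the forecaster could see, and what it could not. It saw the structures, the bonds that change and what was asked, and it saw none of the calculation's numbers. You start from the same drawing, so look at it closely: `c1(C)cc(/[CH:7]=[N:5]\c2ccc(cc2)F)sc1-c1sccc1C.O=[C:4]([OH:9])[C@H]1[N:6](CCC1)[C:2]1CCCC[CH:10]=1>>[O-:9][C:4](=O)[C@@H]1CCC/[N+:6]1=[C:2]1\[C@H:10]([C@@H:7](c2sc(c(C)c2)-c2c(ccs2)C)[NH:5]c2ccc(F)cc2)CCCC1`

The drawing shows an addition of a proline enamine to an imine.

What can you read off at once? Two bonds form and one breaks: C7-C10 forms, N5-H9 forms and H9-O9 breaks. In the product, the drawing puts a positive charge on N6 and a negative charge on O9.

So how high should the barrier be? The forecaster reasoned that conjugation with an electron-rich thiophene ring would temper the electrophilicity of C7. It expected N5 to be a decent base and a good acceptor for the acid's hydrogen. The forecaster assumed that the two partners would first form a strong contact there. It argued that this attraction should offset much of the intrinsic cost. Charge separation in the gas phase should be costly, with only proximity to stabilise the developing iminium and carboxylate. From that balance the forecaster judged what the barrier should be.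

And what should the saddle point look like? The forecaster reasoned that poorly stabilised charges would make it fairly late in forming C7-C10. It thought that protonation of N5 would be what makes the attack possible. H9 should therefore sit between O9 and N5, with H9-O9 stretched but unbroken.

Now you can turn to the calculation. Both energies and geometries were computed with a neural network potential named OrbMol v2. The zero is the separated molecules, with gas-phase electronic energy.

What is the barrier, then? The calculation returns a 4.6 kcal/mol barrier for this step. The blind forecast of 5.0 kcal/mol for the barrier ended up 0.4 kcal/mol too high. For the two sides of the drawing, the computed figure is a reaction energy of -16.8 kcal/mol between the separated, relaxed molecules of the two sides. The path was followed from one initial conformer.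

What do the bonds look like at the saddle point? GFN2-xTB yielded the bond orders, of Wiberg's kind.

Begin with the new carbon-carbon bond. The saddle point has a bond order of 0.35 for C7-C10 in the transition structure, with C7-C10 at 2.17 Å at the transition state. The guess of 2.05 Å for C7-C10 came out 0.12 Å too short. For comparison, the product has a C7-C10 length of 1.57 Å at the path's end.

What about the neighbouring bonds? In the drawing, C2-C10 drops to a single bond, N6-C2 turns into a double bond and C7-N5 becomes single. The optimised saddle point shows a bond order of 1.32 for C2-C10 at the saddle, a bond order of 1.40 for N6-C2 and a bond order of 1.34 for C7-N5. In the acid group, you find a bond order of 1.43 for O9-C4.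

Then look at H9, beginning on the nitrogen side. Here the saddle point has a bond order of 0.80 for N5-H9, with N5-H9 of length 1.05 Å in the transition structure. Beside that stands N5-H9 measuring 1.02 Å at the product end.

And on the oxygen side? The reactant has H9-O9 at 0.99 Å at the path's start. The computed saddle point has a bond order of 0.10 for H9-O9 at the saddle, with H9-O9 measuring 1.62 Å at the transition state. The forecast of 1.25 Å for H9-O9 ended up 0.37 Å too short. The potential was built to copy ωB97M-V with def2-TZVPD. To match DFT on like steps, the energy of the saddle point was lowered by three tenths of a kcal/mol. Zero-point energy is left out of the electronic energies, and a hydrogen moves in this step.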